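Start with the groups at the triple bond of `CC(C)(c1ccoc1)[C:2]#[CH:1]`. C1, at the open end of the alkyne, carries one hydrogen. C2, the inner alkyne carbon, is bonded to a quaternary carbon, and that carbon carries two methyl groups and a furan ring. The furan is joined through a ring carbon that has no bond to the ring oxygen. The other molecule, `C1CO[BH:3]O1`, is a small ring borane: B3 carries H3 and two oxygen atoms. A two-carbon bridge ties those oxygens to each other, and this closes a five-membered ring with boron in it. Neither molecule carries a formal charge. The two alkyne carbons bear different groups, so the drawing tells apart which end takes boron and which takes hydrogen. The step as drawn is `CC(C)(c1ccoc1)[C:2]#[CH:1].C1CO[BH:3]O1>>CC(C)(c1ccoc1)[C:2](=[CH2:1])[B:3]1OCCO1`. The step drawn here, read from left to right, is a hydroboration of an alkyne by a free monomeric borane, boron and hydrogen adding to one side over four centres. Two bonds form and one breaks. C2-B3 forms, joining boron to the alkyne carbon next to the quaternary carbon. C1-H3 forms, placing the hydrogen that boron carried on the open end. B3-H3 breaks. C2-C1, drawn triple in the alkyne, is drawn double in the product. What is new in `[CH2:1]=[C:2]([B:3]1OCCO1)C(C)(C)c1ccoc1` is an alkene with a methylene end: C1 now bears two hydrogens, and C2 bears the ring boron and the quaternary carbon. The two barriers are taken from the separated molecules; one level serves throughout, B3LYP-D3(BJ)/def2-SVP, for geometries and harmonic frequencies too; free energies are for ideal gases at 1 atm each, 298.15 K; in this class two molecules meet at the saddle point. Zero-point energy, thermal enthalpy and entropy all change on the way up; the first two changes, and minus the temperature times the third, make the electronic barrier a free energy of activation. This step's barrier: 29.2 kcal/mol in electronic energy, 42.2 kcal/mol in free energy; the correction is +13.0 kcal/mol. +13.3 kcal/mol is the entropy term by itself: where two molecules moved and turned freely, one unit does so at the saddle point, and the rest has become vibration. The class is counted over 126 steps: their median correction is +12.8 kcal/mol, and four in five of them fall between +11.2 kcal/mol and +14.2 kcal/mol; the step told here lies inside that range. Add 12.8 kcal/mol to a further step's electronic barrier to estimate its barrier in free energy; of the class's counted steps at least four in five lay within the margin, 1.6 kcal/mol. Here: 42.0 kcal/mol by the sum, 42.2 kcal/mol by the calculation: 0.2 kcal/mol apart, inside the margin.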